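`C/[N:3]=[C:2](\C)[O:7][C:1](=O)c1ccncc1`

A methyl group sits on N3 and a second one on C2, and C1 is a carbonyl carbon bearing a pyridine ring, in the step `C/[N:3]=[C:2](\C)[O:7][C:1](=O)c1ccncc1>>C[N:3]([C:2](C)=[O:7])[C:1](=O)c1ccncc1`.

The step drawn here, read from left to right, is a Mumm rearrangement.

The molecule on the left is an open-chain isoimide. N3 and C2 share a double bond, and O7 bridges C2 and C1 through two single bonds. The atoms N3, C2, O7 and C1 make up an unbranched four-atom chain, with N3 and C1 at its two ends. The ring nitrogen stands para to the ring carbon joined to C1. The molecule on the right is an imide, an isomer of the first, and both are neutral. In it, N3 carries an acetyl group and a pyridinecarbonyl group as well as its methyl group. The new bond on the product side is N3-C1, which joins the two ends of the chain. O7-C1 is gone, and C1 is attached to nitrogen where it was attached to the bridging oxygen. In the same step C2-O7 rises to a double bond, and C2-N3 drops to a single bond. The oxygen of the acetyl carbonyl group is O7, the former bridging atom. The carbonyl oxygen on C1 is a separate atom, and it carries no label.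

The level is B3LYP-D3(BJ)/def2-SVP in the gas phase, for geometries and harmonic frequencies too; a reaction energy here is the product side's energy less the reactant side's, taken between the reactant and the product, each at its lowest located minimum; the class is one in which one molecule becomes another; each species counts as an ideal gas at 1 atm, 298.15 K.

The correction of this step is +1.7 kcal/mol: its reaction energy is -16.1 kcal/mol in electronic energy and -14.4 kcal/mol in free energy.

The number of molecules stays the same, so translation and nearly all rotation carry over: the entropy term alone comes to +1.0 kcal/mol; zero-point energy and thermal enthalpy make up the other +0.7 kcal/mol of the correction.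

Class aside, over 14,077 computed steps in which one molecule becomes another, none larger than 26 non-hydrogen atoms, the median of the corrections is 0.0 kcal/mol and four in five fall between -1.7 kcal/mol and +2.8 kcal/mol; where no class is known, nothing is added to the electronic reaction energy; keep a margin of 2.8 kcal/mol.

For the 147 steps counted in this class alone the correction has a median of +1.7 kcal/mol and spans +1.0 kcal/mol to +2.3 kcal/mol in four cases of five; this step lies inside that range.

On a further step of the class the estimate of the reaction energy in free energy is its electronic reaction energy plus 1.7 kcal/mol, give or take 0.7 kcal/mol, that range's farthest reach from its median; it is the correction's spread that the margin measures: how accurate the reaction energy is at this level is another matter.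

This step by the coarser rule: -16.1 kcal/mol unchanged, against -14.4 kcal/mol from the calculation, a gap of 1.7 kcal/mol, inside that rule's margin of 2.8 kcal/mol.

The class's rule on this step: -16.1 kcal/mol plus 1.7 kcal/mol gives -14.4 kcal/mol, which is the computed value to the tenth; here the class's rule comes nearer.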